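In `COC(=O)[C:9]#[N+:2][N-:6]C.C[C:7](c1cccs1)=[O:3]>>COC(=O)[C:9]1=[N:2][N:6](C)[C@:7](C)(c2cccs2)[O:3]1`, the ester group sits on C9 at one end of the chain C9, N2, N6, and a methyl group sits on N6 at the other end; C7 carries a methyl group and a thiophene ring and is doubly bonded to O3. Partner A is `C[N-:6][N+:2]#[C:9]C(=O)OC`, which bears N2, N6 and C9, and partner B is `C[C:7](=[O:3])c1cccs1`, which bears O3 and C7. As drawn, from left to right, this step is a 1,3-dipolar cycloaddition of a nitrile imine to a carbonyl group.

Two bonds form, C9-O3 and N6-C7. The ring of the product holds five atoms: C9, N2, N6, C7 and O3. O3-C7 drops to a single bond, and C9-N2, drawn triple in partner A, is drawn double in the product. Several questions are open from the drawing alone. Where do the new bonds stand at the saddle point? Does either partner give electrons to the other? Is there any intermediate between the two ends of the path? How high is the barrier, and where does the step end?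

The optimised saddle point, which has a single imaginary frequency of 298i cm-1, shows 1.99 Å for C9-O3 and 2.35 Å for N6-C7 at the transition state. The path ends with a C9-O3 distance of 1.37 Å at the product end of the path and an N6-C7 distance of 1.49 Å. For a measure of bonding, the charges are IAO charges and the bond orders are of Wiberg's kind, in the IAO basis, at B3LYP-D3(BJ)/def2-SVP. The bond order of N6-C7 at the transition state, 0.18, is smaller than that of C9-O3, 0.29. C9-O3 stands at 29% of its change in bond order at the transition state, and N6-C7 stands at 19% of its change in bond order. On average the two forming bonds stand at 24% of their change in bond order, and this is an early transition state. Among the bonds drawn in the partners, the same structure has an O3-C7 bond order of 1.55 at the transition state and an N6-N2 bond order of 1.48. What motion carries the system across the saddle point? Of the stretching of the two forming bonds in the imaginary mode, C9-O3 makes up 74%.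

Which partner gives electrons? The calculation finds a net charge of 0.00 e on partner A at the transition state and a net charge of 0.00 e on partner B at the transition state. At the level of single atoms, the path takes us from C9 with a charge of -0.07 e at the reactant end of the path to C9 with a charge of 0.07 e at the transition state.

As for intermediates, the path has a single stage. For the energies, here the level is ωB97M-V/def2-TZVP//B3LYP-D3(BJ)/def2-SVP in the gas phase, energies are told in enthalpy and a barrier is measured from the complex of the two partners, save where something else is named. The computed step has a barrier of 13.2 kcal/mol in enthalpy above the complex of the two partners at ωB97M-V/def2-TZVP//B3LYP-D3(BJ)/def2-SVP in the gas phase. Its end point is given by a reaction energy that comes to -43.3 kcal/mol in enthalpy between the minima at the two ends of the path at ωB97M-V/def2-TZVP//B3LYP-D3(BJ)/def2-SVP in the gas phase.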